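At the reactant end of the path, before any bond has started to change, there are two ketenes, each with a central carbon that carries two double bonds. The reaction as drawn is `C[CH:9]=[C:2]=O.FC(F)(F)C=[C:6]=[O:7]>>C[C@@H:9]1[C:2](=O)[O:7]/[C:6]1=C/C(F)(F)F`. The step drawn here, read from left to right, is a [2+2] cycloaddition of two ketenes to a 4-alkylidene beta-lactone (the diketene type).

The ketene `C[CH:9]=[C:2]=O` has C2 as its central carbon, double-bonded to C9 on one side and to an unlabelled oxygen on the other. C9 is the substituted end of this ketene and bears a methyl group and one hydrogen. The ketene `FC(F)(F)C=[C:6]=[O:7]` has C6 as its central carbon, double-bonded to O7 on one side and to an unlabelled carbon on the other. That unlabelled carbon bears one hydrogen and the trifluoromethyl group. The methyl group thus sits directly on the reacting atom C9, whereas the trifluoromethyl group stands one carbon away from the reacting atom C6. C2 and O7 bear no substituent beyond the atoms already named.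

The two ketenes react through different double bonds. The methyl ketene uses its carbon-carbon double bond and keeps its carbon-oxygen double bond, while the trifluoromethyl ketene uses its carbon-oxygen double bond and keeps its carbon-carbon double bond. Two bonds form between the molecules: C9-C6 joins the substituted end of the methyl ketene to the central carbon of the trifluoromethyl ketene, and C2-O7 joins the central carbon of the methyl ketene to the oxygen of the trifluoromethyl ketene. In the same step, C9-C2 drops to a single bond and C6-O7 drops to a single bond.

The product is `C[C@@H:9]1[C:2](=O)[O:7]/[C:6]1=C/C(F)(F)F`. This molecule holds a four-membered ring. Its ring runs from C9 to C2, on to O7, on to C6 and back to C9. C2 is now a carbonyl carbon bonded to O7, which gives the ester link of the lactone. C9 has four single bonds, to the methyl group, its hydrogen, C2 and C6, and is drawn with one configuration. C6 carries a double bond outside the ring to the carbon bearing the trifluoromethyl group, and that double bond is drawn with one geometry.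

At B3LYP-D3(BJ)/def2-SVP in the gas phase: electronic energies, counted from the complex of the two partners; a bond's progress is the share made of its change in Wiberg bond order between the path's two ends. The barrier comes to 16.0 kcal/mol, the reaction energy to -26.6 kcal/mol. The saddle point in numbers: C9-C6 1.64 Å (bond order 0.73) and C2-O7 2.39 Å (bond order 0.12). 44%: so far, on the mean, the two forming bonds have come at the saddle point; over 251 steps of the class, computed alike, the median is 33%, and the middle eight tenths run from 26% to 44%: this step lies at the upper edge of that span, within a point of its end. Halved at the median of their reaction energies, -30.8 kcal/mol, these steps show a median of 28% at the saddle points of the more downhill half and of 39% in the other half: in this class the bonds have come less far at the saddle points of the more downhill steps; this step is of the less downhill half. Its class beside two others computed alike, in the order of their median reaction energies; each gives that median and the median of how far the bonds have come at the saddle points: 123 steps of the kind a 1,3-dipolar cycloaddition of an azomethine ylide to an alkyne: -67.2 kcal/mol, 21%; this step's own class, 251 steps: -30.8 kcal/mol, 33%; 58 steps of the kind a 1,5-electrocyclisation of a vinyldiazo compound to a 3H-pyrazole: -2.4 kcal/mol, 41%. Over the steps of this step's class the bond in C9-C6's place is the further along at the saddle point in 97 of every 100, the one in C2-O7's place in 0; in 3 the two are level or no call can be made; in this step C9-C6 is the further along. Eight of ten or more of the steps of this step's class keep within 11 points of its median; allow for as much on a next step of the class; less far the more downhill that next step is. At the more reliable ωB97M-V/def2-TZVP the median reaction energy for the 1,5-electrocyclisation of a vinyldiazo compound to a 3H-pyrazole would be about -9 kcal/mol in place of -2.4 kcal/mol.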